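Let us put the step on the board, `C/[CH:2]=[CH:3]\[CH:1]=[O:6].CO[CH:8]=[CH2:4]>>CO[C@@H:8]1[O:6][CH:1]=[CH:3][C@@H:2](C)[CH2:4]1`, and name the bonds it has to make: C2-C4 and O6-C8 are the two new bonds. O6 closes onto C8, the carbon that carries the methoxy group, and C2, which carries the methyl group, closes onto C4, the methylene end. C2-C3, C1-O6 and C4-C8 each drop to a single bond, and C3-C1 rises to a double bond. Reading round the ring of the product, we pass O6, C1, C3, C2, C4 and C8, six atoms in all.

As drawn, from left to right, this step is a hetero-Diels-Alder reaction of a heterodiene with an alkene.

At the saddle point the reacting atoms form a ring of six atoms, and the transition state is endo, with methoxy as the reference group. We have that saddle point and the minima on both sides as optimised at B3LYP-D3(BJ)/def2-SVP in the gas phase. Every other level is a single point on those structures. How far does the height of this one barrier differ from level to level? And what does each level make of the energy of the whole step?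

Before we write any energy down, we fix our convention: unless something else is named, an energy here is an electronic energy at B3LYP-D3(BJ)/def2-SVP in the gas phase and a barrier is counted from the separated molecules.

What does the dispersion term do to the barrier? At B3LYP-D3(BJ)/def2-SVP, in electronic energy, the D3(BJ) dispersion term lowers the barrier, counted from the separated molecules, by 7.2 kcal/mol. Now we keep the functional and change the basis set. From B3LYP-D3(BJ)/def2-SVP to B3LYP-D3(BJ)/6-31G(d)//B3LYP-D3(BJ)/def2-SVP the barrier, counted from the separated molecules, moves by 0.3 kcal/mol: the two values count as about the same; both barriers are in electronic energy in the gas phase. We try a second basis set on that functional. From B3LYP-D3(BJ)/def2-SVP to B3LYP-D3(BJ)/def2-TZVP//B3LYP-D3(BJ)/def2-SVP the barrier, counted from the separated molecules, rises by 3.5 kcal/mol; both barriers are in electronic energy in the gas phase. Next we turn to a different functional on the original basis set. From B3LYP-D3(BJ)/def2-SVP to PBE0-D3(BJ)/def2-SVP//B3LYP-D3(BJ)/def2-SVP the barrier, counted from the separated molecules, falls by 1.8 kcal/mol; both barriers are in electronic energy in the gas phase. The last level on our board differs in both functional and basis set. From B3LYP-D3(BJ)/def2-SVP to ωB97X-D/6-311+G(d,p)//B3LYP-D3(BJ)/def2-SVP the barrier, counted from the separated molecules, rises by 5.1 kcal/mol; both barriers are in electronic energy in the gas phase.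

How high, then, is the barrier itself at each level? Keeping the structures of the saddle point and of the minima on both sides as B3LYP-D3(BJ)/def2-SVP gave them, the barrier in electronic energy above the separated molecules in the gas phase is 14.1 kcal/mol at B3LYP-D3(BJ)/def2-SVP, 21.3 kcal/mol at B3LYP/def2-SVP, 13.8 kcal/mol at B3LYP-D3(BJ)/6-31G(d), 17.6 kcal/mol at B3LYP-D3(BJ)/def2-TZVP, 12.3 kcal/mol at PBE0-D3(BJ)/def2-SVP and 19.2 kcal/mol at ωB97X-D/6-311+G(d,p).

Now the whole step, from the molecules on the left to the molecule on the right. We begin with the level of the geometry, where the calculation arrives at a reaction energy that comes to -33.5 kcal/mol in electronic energy between the separate, relaxed molecules of the two sides at B3LYP-D3(BJ)/def2-SVP in the gas phase. Beside it we write a reaction energy that comes to -27.6 kcal/mol in electronic energy between the separate, relaxed molecules of the two sides at B3LYP/def2-SVP//B3LYP-D3(BJ)/def2-SVP in the gas phase. The two basis sets come next, and the first of them brings a reaction energy that comes to -33.5 kcal/mol in electronic energy between the separate, relaxed molecules of the two sides at B3LYP-D3(BJ)/6-31G(d)//B3LYP-D3(BJ)/def2-SVP in the gas phase. The second brings a reaction energy that comes to -27.2 kcal/mol in electronic energy between the separate, relaxed molecules of the two sides at B3LYP-D3(BJ)/def2-TZVP//B3LYP-D3(BJ)/def2-SVP in the gas phase. On the different functional we have a reaction energy that comes to -42.3 kcal/mol in electronic energy between the separate, relaxed molecules of the two sides at PBE0-D3(BJ)/def2-SVP//B3LYP-D3(BJ)/def2-SVP in the gas phase. The bottom line of the board carries a reaction energy that comes to -34.0 kcal/mol in electronic energy between the separate, relaxed molecules of the two sides at ωB97X-D/6-311+G(d,p)//B3LYP-D3(BJ)/def2-SVP in the gas phase.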